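One molecule is the same throughout, `C/[CH:7]=[CH:2]/C=O`: C7 carries a methyl group and C2 carries a formyl group. The other molecule, drawn for the methyl member as `C[C:1]#[N+:9][O-:6]`, has C1, N9 and O6 bonded in that sequence, with a formal positive charge on N9 and a formal negative charge on O6. Across `C[C:1]#[N+:9][O-:6].C/[CH:7]=[CH:2]/C=O>>C[C:1]1=[N:9][O:6][C@@H:2](C=O)[C@@H:7]1C` two bonds form, C1-C7 and O6-C2, and the reacting atoms make a ring of five atoms at the transition state. C7-C2 drops to a single bond, and the triple bond C1-N9 of the drawing becomes a double bond in the product. The product ring places C7, with its methyl group, beside C1, and C2, with its formyl group, beside O6.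

Only the group on C1 changes from member to member, and it sits directly on an atom of the new bond C1-C7. Three members carry a saturated hydrocarbon group there: methyl, ethyl as in `CC[C:1]#[N+:9][O-:6]`, and isopropyl as in `CC(C)[C:1]#[N+:9][O-:6]`. The vinyl member, `C=C[C:1]#[N+:9][O-:6]`, has a carbon-carbon double bond attached to C1. Three members carry a benzene ring with one fluorine: in the 2-fluorophenyl member, `[O-:6][N+:9]#[C:1]c1ccccc1F`, fluorine stands one ring bond from the point of attachment, in the 3-fluorophenyl member, `[O-:6][N+:9]#[C:1]c1cccc(F)c1`, two ring bonds, and in the 4-fluorophenyl member, `[O-:6][N+:9]#[C:1]c1ccc(F)cc1`, three ring bonds. In the trifluoromethyl member, `[O-:6][N+:9]#[C:1]C(F)(F)F`, three fluorines stand on the carbon bound to C1.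

How high is the barrier for each group? Throughout what comes next, energies are given in electronic energy at ωB97M-V/def2-TZVP//B3LYP-D3(BJ)/def2-SVP in the gas phase, unless something else is named, and a barrier is counted from the separated molecules. The barrier in electronic energy above the separated molecules at ωB97M-V/def2-TZVP//B3LYP-D3(BJ)/def2-SVP in the gas phase for the vinyl member, 14.4 kcal/mol, and that for the methyl member, 13.8 kcal/mol, are about the same. Setting a fluorinated ring beside a branched chain, the barrier in electronic energy above the separated molecules at ωB97M-V/def2-TZVP//B3LYP-D3(BJ)/def2-SVP in the gas phase for the 4-fluorophenyl member, 13.5 kcal/mol, and that for the isopropyl member, 12.5 kcal/mol, are about the same. For two groups that both bear fluorine, the barrier in electronic energy above the separated molecules at ωB97M-V/def2-TZVP//B3LYP-D3(BJ)/def2-SVP in the gas phase for the 2-fluorophenyl member, 13.3 kcal/mol, is higher than that for the trifluoromethyl member, 11.7 kcal/mol. The ethyl group has a barrier of 13.0 kcal/mol in electronic energy above the separated molecules at ωB97M-V/def2-TZVP//B3LYP-D3(BJ)/def2-SVP in the gas phase for the ethyl member. The 3-fluorophenyl group has a barrier of 13.4 kcal/mol in electronic energy above the separated molecules at ωB97M-V/def2-TZVP//B3LYP-D3(BJ)/def2-SVP in the gas phase for the 3-fluorophenyl member. The calculation finds a range of 2.7 kcal/mol between the lowest and the highest value of the barrier in electronic energy above the separated molecules at ωB97M-V/def2-TZVP//B3LYP-D3(BJ)/def2-SVP in the gas phase in the series.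

Which other quantity changes from member to member? The atom that carries the varied group comes next, and charges are IAO charges and bond orders are Wiberg bond orders in the IAO basis, at B3LYP-D3(BJ)/def2-SVP. What charge does C1 hold in each member? In rising order of the charge on C1 at the transition state: the trifluoromethyl member, -0.04 e; the 2-fluorophenyl member, 0.04 e, and the 3-fluorophenyl member, 0.04 e, and the 4-fluorophenyl member, 0.04 e, and the isopropyl member, 0.04 e, and the vinyl member, 0.04 e, and the ethyl member, 0.05 e, and the methyl member, 0.05 e, about the same. The oxygen end of the chain carries charge as well: the calculation gives a charge of -0.26 e on O6 at the transition state of the trifluoromethyl member, beside a charge of -0.31 e on O6 at the transition state of the isopropyl member.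

Where on the path do the saddle points stand? The transition state is early in all eight members. Which of the two new bonds has come further with methyl, ethyl, isopropyl and vinyl on C1? At the transition state of the methyl member, C1-C7 is further along than O6-C2, and C1-C7 is further along than O6-C2 at the transition state of the ethyl member. Likewise, C1-C7 is further along than O6-C2 at the transition state of the isopropyl member, and at the transition state of the vinyl member, C1-C7 is further along than O6-C2. The optimised structure of the methyl member has lengths of 2.12 Å for C1-C7 and 2.39 Å for O6-C2 at the transition state of the methyl member. The trifluoromethyl group gives lengths of 2.15 Å for C1-C7 and 2.50 Å for O6-C2 at the transition state of the trifluoromethyl member.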